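What sits on the reacting atoms of `[CH:8]#[N+:5][CH2-:9].C/[CH:1]=[CH:3]/C1OCCO1>>C[C@@H:1]1[CH2:9][N:5]=[CH:8][C@H:3]1C1OCCO1`? C1 carries a methyl group, and C3 carries a five-membered ring with two oxygen atoms. C8 bears one hydrogen and C9 is a methylene end. N5 stands between them with the formal positive charge, and C9 has the formal negative one. The new bonds are C8-C3 and C9-C1, and C3-C1 drops to a single bond while C8-N5 drops from a triple to a double bond.

The step drawn here, read from left to right, is a 1,3-dipolar cycloaddition of a nitrile ylide to an alkene.

What might one guess from these structures alone? The forecaster reasoned that C9 is strongly nucleophilic and that the dipole bends easily. It thought the occupied orbital of the dipole should interact well with the empty orbital of even a plain alkene. The forecaster expected a cost from the methyl group and the oxygen-bearing ring near the reacting carbons. For the overall energy, the forecaster reasoned that the dipole stores energy in its charge separation. It expected two new sigma bonds and a stable cyclic imine to release that energy.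

Before any number can mean anything, its convention has to be fixed. Unless the sentence names something else, read every energy as electronic energy at ωB97M-V/def2-TZVP on geometries from B3LYP-D3(BJ)/def2-SVP in the gas phase and every barrier as measured from the separated molecules.

So how high is the saddle point? The calculation finds a 7.8 kcal/mol barrier above the separated molecules, in electronic energy at ωB97M-V/def2-TZVP//B3LYP-D3(BJ)/def2-SVP in the gas phase. The blind forecast of 10.0 kcal/mol for the barrier in electronic energy above the separated molecules at ωB97M-V/def2-TZVP//B3LYP-D3(BJ)/def2-SVP in the gas phase proved 2.2 kcal/mol too high.

Is that bare figure enough, though? With zero-point energy included, the count comes to an 8.8 kcal/mol barrier above the separated molecules, in electronic energy with zero-point energy at ωB97M-V/def2-TZVP//B3LYP-D3(BJ)/def2-SVP in the gas phase.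

The enthalpy of activation is the enthalpy difference between the saddle point and its starting point, which joins thermal terms and a pressure-volume term to the electronic and zero-point energy. Its value here is an 8.3 kcal/mol barrier above the separated molecules, in enthalpy at ωB97M-V/def2-TZVP//B3LYP-D3(BJ)/def2-SVP in the gas phase.

What happens once free energy is asked for? The harmonic treatment yields a 20.3 kcal/mol barrier above the separated molecules, in free energy (harmonic, 1 atm) at ωB97M-V/def2-TZVP//B3LYP-D3(BJ)/def2-SVP in the gas phase. Handling the low modes after Grimme gives a 20.9 kcal/mol barrier above the separated molecules, in free energy (low modes after Grimme, 1 atm) at ωB97M-V/def2-TZVP//B3LYP-D3(BJ)/def2-SVP in the gas phase. The standard state is still open. At the new standard state the harmonic value is an 18.4 kcal/mol barrier above the separated molecules, in free energy (harmonic, 1 M) at ωB97M-V/def2-TZVP//B3LYP-D3(BJ)/def2-SVP in the gas phase. The Grimme treatment there has a 19.0 kcal/mol barrier above the separated molecules, in free energy (low modes after Grimme, 1 M) at ωB97M-V/def2-TZVP//B3LYP-D3(BJ)/def2-SVP in the gas phase.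

Every count so far began at the separated molecules, so is that the zero to trust? The two partners also form a complex, and from that minimum the saddle point shows an 11.9 kcal/mol barrier above the complex of the two partners, in electronic energy at ωB97M-V/def2-TZVP//B3LYP-D3(BJ)/def2-SVP in the gas phase. The same zero carries a 14.8 kcal/mol barrier above the complex of the two partners, in free energy (low modes after Grimme, 1 atm) at ωB97M-V/def2-TZVP//B3LYP-D3(BJ)/def2-SVP in the gas phase.

The distance between the two zeros can also be asked of the level used for the geometries. Counted from the complex of the two partners the barrier in electronic energy at B3LYP-D3(BJ)/def2-SVP in the gas phase is 5.0 kcal/mol higher than counted from the separated molecules. One caution: in a basis of this size each partner borrows the other's basis functions once the two are close, which lowers the complex and the transition state by a few kcal/mol against the separated molecules (basis-set superposition).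

Where, finally, does the step lead? The path ends with a -73.0 kcal/mol reaction energy between the minima at the two ends of the path, in electronic energy at ωB97M-V/def2-TZVP//B3LYP-D3(BJ)/def2-SVP in the gas phase. The same two minima show a -65.5 kcal/mol reaction energy between the minima at the two ends of the path, in electronic energy at B3LYP-D3(BJ)/def2-SVP in the gas phase. The separated sides have a -77.1 kcal/mol reaction energy between the separate, relaxed molecules of the two sides, in electronic energy at ωB97M-V/def2-TZVP//B3LYP-D3(BJ)/def2-SVP in the gas phase. The blind forecast of -60.0 kcal/mol for the reaction energy in electronic energy between the separate, relaxed molecules of the two sides at ωB97M-V/def2-TZVP//B3LYP-D3(BJ)/def2-SVP in the gas phase proved 17.1 kcal/mol too high.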